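Look at what sits on the reacting atoms before anything else. In `C[CH:8]=[C:3]=O`, C8 carries a methyl group and one hydrogen, and its neighbour C3 carries the oxygen. In `O=[C:1]=[CH:9]Cl`, C9 carries a chlorine and one hydrogen, and its neighbour C1 carries the oxygen. What must change can be read from `C[C@H:8]1[C:3](=O)[C@H:9](Cl)[C:1]1=O`. C8-C1 forms and C3-C9 forms, two new bonds between the molecules. C8-C3 drops to a single bond, and C9-C1 drops to a single bond. The four carbons C8, C3, C9 and C1 make a four-membered ring as drawn, both oxygens stay on it as carbonyl groups, and the methyl group and the chlorine stand on ring carbons opposite each other.

As drawn, from left to right, this step is a [2+2] cycloaddition of two ketenes to a cyclobutane-1,3-dione.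

What has to be known before a barrier for this step means anything? At the least, the name of the level behind it. The saddle point and the minima on both sides were optimised at B3LYP-D3(BJ)/def2-SVP. Every other level here is a single point on those structures. How much does the height of the barrier depend on the level chosen? Does the reaction energy depend on it as well? Both questions stay open until the numbers arrive.

As to the footing, what follows is electronic energy at B3LYP-D3(BJ)/def2-SVP in the gas phase wherever nothing else is named, with each barrier counted from the separated molecules. Take one other level and ask what it does to the barrier. Set against B3LYP-D3(BJ)/def2-SVP, B3LYP-D3(BJ)/def2-TZVP//B3LYP-D3(BJ)/def2-SVP raises the barrier, counted from the separated molecules, by 1.6 kcal/mol, both in electronic energy in the gas phase. And what does a second one do? Set against B3LYP-D3(BJ)/def2-SVP, M06-2X/6-31G(d)//B3LYP-D3(BJ)/def2-SVP raises the barrier, counted from the separated molecules, by 1.4 kcal/mol, both in electronic energy in the gas phase. That leaves the last level. Set against B3LYP-D3(BJ)/def2-SVP, M06-2X/6-311+G(d,p)//B3LYP-D3(BJ)/def2-SVP raises the barrier, counted from the separated molecules, by 2.2 kcal/mol, both in electronic energy in the gas phase.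

A shift says nothing yet of the height itself, and a sceptic wants the heights too. How high is the barrier, then? The starting figure is a 7.8 kcal/mol barrier in electronic energy above the separated molecules at B3LYP-D3(BJ)/def2-SVP in the gas phase. The calculation next gives a 9.4 kcal/mol barrier in electronic energy above the separated molecules at B3LYP-D3(BJ)/def2-TZVP//B3LYP-D3(BJ)/def2-SVP in the gas phase. Beside that stands a 9.2 kcal/mol barrier in electronic energy above the separated molecules at M06-2X/6-31G(d)//B3LYP-D3(BJ)/def2-SVP in the gas phase. Then comes a 10.0 kcal/mol barrier in electronic energy above the separated molecules at M06-2X/6-311+G(d,p)//B3LYP-D3(BJ)/def2-SVP in the gas phase.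

One end of the step remains unchecked: what is the energy of the ring against the two starting molecules? The step comes out with a -31.8 kcal/mol reaction energy in electronic energy between the separate, relaxed molecules of the two sides at B3LYP-D3(BJ)/def2-SVP in the gas phase. Next stands a -25.7 kcal/mol reaction energy in electronic energy between the separate, relaxed molecules of the two sides at B3LYP-D3(BJ)/def2-TZVP//B3LYP-D3(BJ)/def2-SVP in the gas phase. Beside that the calculation has a -35.5 kcal/mol reaction energy in electronic energy between the separate, relaxed molecules of the two sides at M06-2X/6-31G(d)//B3LYP-D3(BJ)/def2-SVP in the gas phase. The last figure is a -31.2 kcal/mol reaction energy in electronic energy between the separate, relaxed molecules of the two sides at M06-2X/6-311+G(d,p)//B3LYP-D3(BJ)/def2-SVP in the gas phase.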